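A: Take `N#Cc1cccc([C:3](=O)[O:7][N-:8][C:6](=O)[CH3:4])c1>>O=[C:6]=[N:8][CH3:4].N#Cc1cccc([C:3](=O)[O-:7])c1`. C4-N8 has to form, and C4-C6 and N8-O7 have to break.

B: What does that do to the atoms?

A: The methyl carbon C4 moves from C6 onto N8, the atom that carries the formal negative charge as drawn. O7 stays on C3 and leaves with the ring that bears the cyano group. C6-N8 gains double-bond character.

A: The step drawn here, read from left to right, is a Lossen rearrangement of an O-acyl hydroxamate anion to an isocyanate and a carboxylate ion.

B: How high is the saddle point between these two ends? Is that height one number or several? Which kind of energy do we count in, and from which zero?

A: Let us fix the terms before any height: the level is ωB97M-V/def2-TZVP//B3LYP-D3(BJ)/ma-def2-SVP (with p functions on hydrogen) in a conductor-like polarizable continuum model of water and the energies are given in electronic energy, unless something else is named; a barrier is counted from the reactant at its lowest located minimum; the geometries were optimised in that medium too.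

A: On that footing the step has a barrier of 27.9 kcal/mol in electronic energy above the reactant at its lowest located minimum at ωB97M-V/def2-TZVP//B3LYP-D3(BJ)/ma-def2-SVP (with p functions on hydrogen) in a conductor-like polarizable continuum model of water.

B: That is the bare electronic figure. What happens once the vibrations of the molecule enter?

A: Next comes a barrier of 25.1 kcal/mol in electronic energy with zero-point energy above the reactant at its lowest located minimum at ωB97M-V/def2-TZVP//B3LYP-D3(BJ)/ma-def2-SVP (with p functions on hydrogen) in a conductor-like polarizable continuum model of water.

B: And enthalpy? What exactly is that quantity?

A: The enthalpy of activation is the enthalpy difference between the transition state and the reactant, which puts zero-point and thermal energy and a pressure-volume term on the electronic energy. For this step the climb comes out as a barrier of 25.6 kcal/mol in enthalpy above the reactant at its lowest located minimum at ωB97M-V/def2-TZVP//B3LYP-D3(BJ)/ma-def2-SVP (with p functions on hydrogen) in a conductor-like polarizable continuum model of water.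

B: And free energy?

A: The step carries a barrier of 23.8 kcal/mol in free energy (harmonic, 1 atm) above the reactant at its lowest located minimum at ωB97M-V/def2-TZVP//B3LYP-D3(BJ)/ma-def2-SVP (with p functions on hydrogen) in a conductor-like polarizable continuum model of water.

B: The low modes can be handled in another way. What does that give?

A: That treatment gives a barrier of 24.3 kcal/mol in free energy (low modes after Grimme, 1 atm) above the reactant at its lowest located minimum at ωB97M-V/def2-TZVP//B3LYP-D3(BJ)/ma-def2-SVP (with p functions on hydrogen) in a conductor-like polarizable continuum model of water.

B: And a change of standard state?

A: The harmonic count gives a barrier of 23.8 kcal/mol in free energy (harmonic, 1 M) above the reactant at its lowest located minimum at ωB97M-V/def2-TZVP//B3LYP-D3(BJ)/ma-def2-SVP (with p functions on hydrogen) in a conductor-like polarizable continuum model of water. The other treatment gives a barrier of 24.3 kcal/mol in free energy (low modes after Grimme, 1 M) above the reactant at its lowest located minimum at ωB97M-V/def2-TZVP//B3LYP-D3(BJ)/ma-def2-SVP (with p functions on hydrogen) in a conductor-like polarizable continuum model of water.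

B: Those all count from the reactant at its lowest located minimum. Is there another starting point?

A: The minimum at the reactant end of the path is one. Counted from there, the step has a barrier of 27.9 kcal/mol in electronic energy above the minimum at the reactant end of the path at ωB97M-V/def2-TZVP//B3LYP-D3(BJ)/ma-def2-SVP (with p functions on hydrogen) in a conductor-like polarizable continuum model of water.

B: Where does the step lead?

A: The step has a -32.4 kcal/mol reaction energy in electronic energy between the minima at the two ends of the path at ωB97M-V/def2-TZVP//B3LYP-D3(BJ)/ma-def2-SVP (with p functions on hydrogen) in a conductor-like polarizable continuum model of water. The path has a -36.6 kcal/mol reaction energy in electronic energy between the minima at the two ends of the path at B3LYP-D3(BJ)/ma-def2-SVP (with p functions on hydrogen) in a conductor-like polarizable continuum model of water.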